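`CC[C:5](CC)=[O+:6][O-:1].C1CC1C[OH:2]`

Notes to self on this step. Start with the left partner, the carbonyl oxide: C5 carries two ethyl groups and a double bond to O6, O6 bears the positive charge, and O1 sits on O6 with the negative charge. The right partner is an alcohol: O2 holds H2 on one side and a methylene group on the other. That methylene group is attached to a cyclopropane ring, a ring of three carbons. As drawn: `CC[C:5](CC)=[O+:6][O-:1].C1CC1C[OH:2]>>CC[C:5](CC)([O:6][OH:1])[O:2]CC1CC1`. As drawn, from left to right, this step is an addition of the O-H bond of a single water or alcohol molecule across a carbonyl oxide, computed in the gas phase.

Now compare the two sides atom by atom. On the right, C5 holds both ethyl groups and is bound to O2 and O6. The former H2 sits on O1, and O1 stays bound to O6. Two bonds form, C5-O2 and O1-H2, and one breaks, O2-H2. C5-O6 drops to a single bond. The formal charges on O6 and O1 are gone in the drawn product. The cyclopropane ring and the ethyl groups take part in none of these changes. The drawing leaves the path itself open.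

For the path, the level is B3LYP-D3(BJ)/def2-SVP in the gas phase, the energies are given in electronic energy and a barrier is counted from the complex of the two partners, unless something else is named. For the bonds, bond orders are Wiberg bond orders in the IAO basis. Watch C5-O2, O1-H2 and O2-H2 on the climb. 25% into the stretch of the path in which the bonds change, the electronic energy at B3LYP-D3(BJ)/def2-SVP in the gas phase stands at 8.0 kcal/mol above the complex of the two partners; C5-O2 is 2.11 Å long (bond order 0.24), O1-H2 is 1.58 Å long (0.21), O2-H2 is 1.03 Å long (0.67).

Where does the transition state lie? The transition state is reached at 36% of the stretch of the path in which the bonds change. How high does it stand? The climb comes out as an 8.5 kcal/mol barrier above the complex of the two partners, in electronic energy at B3LYP-D3(BJ)/def2-SVP in the gas phase, and right beside it stands a 7.6 kcal/mol barrier above the complex of the two partners, in electronic energy at ωB97M-V/def2-TZVP//B3LYP-D3(BJ)/def2-SVP in the gas phase. Does that place count as early or late once the bond orders are consulted? Early or late is judged here by the bond orders: on average the three forming and breaking bonds have come 27% of their way at the transition state (early under 40%, late over 60%), which makes it early; the place on the way, in per cent of the stretch, is a second measure.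

Do O1-H2 and O2-H2, the two bonds at H2, change together or one after the other? Along the path O1-H2 and O2-H2 change together. And at the transition state itself, which of those two has come further? At the transition state, O1-H2 and O2-H2 are about equally far along. Where does each of the three bonds reach the midpoint of its change? C5-O2 reaches half of its change at 45% of the stretch of the path in which the bonds change, O1-H2 reaches half of its change at 44% of that stretch, and O2-H2 reaches half of its change at 45% of that stretch.

What do C5-O2, O1-H2 and O2-H2 look like past the transition state? 97% into the stretch of the path in which the bonds change, the electronic energy at B3LYP-D3(BJ)/def2-SVP in the gas phase stands at 22.1 kcal/mol below the complex of the two partners; C5-O2 is 1.47 Å long (bond order 0.91), O1-H2 is 0.98 Å long (0.79), O2-H2 is 1.82 Å long (0.07). From the point at 97% of that stretch the energy has 4.7 kcal/mol yet to fall to the minimum at the product end of the path. For the whole step, the calculation gives a -26.8 kcal/mol reaction energy between the minima at the two ends of the path, in electronic energy at B3LYP-D3(BJ)/def2-SVP in the gas phase.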